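Start with what the drawing settles, and trust nothing else yet. The methyl member is drawn as `CC(C)[N@@H+:7](C)[BH3-:9].C[CH:8]=[O:2]>>CC(C)[N:7](C)[BH2:9].C[CH2:8][OH:2]`: the amine-borane `[BH3-:9][N@H+:7](C)C(C)C` meets `C[CH:8]=[O:2]`. In the hydrogen member the partner is `[CH2:8]=[O:2]`. N7 carries H7, an isopropyl group, a methyl group and B9, and B9 carries H9. C8 is double-bonded to O2 and carries the group that varies: a methyl group in one member, a hydrogen in the other. As drawn, H9-C8 forms, H7-O2 forms, H7-N7 breaks and B9-H9 breaks. The varied group therefore sits directly on an atom of a forming bond, and O2 stands next to that atom.

What should such a group do? The forecaster reasoned that the barrier would hang chiefly on delivery of the hydride to C8. The forecaster expected a methyl group on C8 to make that carbon a weaker acceptor for the hydride. The forecaster thought the methyl group would also stand in the borane's way at C8. The forecaster concluded that both effects would push the same way, and that the hydrogen member should have the lower barrier. The forecaster guessed a size for the gap too.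

The level is ωB97M-V/def2-TZVP//B3LYP-D3(BJ)/def2-SVP in the gas phase, the energies are given in electronic energy and a barrier is counted from the separated molecules, unless something else is named. On the direction, the blind forecast that the hydrogen member would have the lower barrier holds: the barrier in electronic energy above the separated molecules at ωB97M-V/def2-TZVP//B3LYP-D3(BJ)/def2-SVP in the gas phase for the hydrogen member, 3.0 kcal/mol, is lower than that for the methyl member, 6.4 kcal/mol. The blind forecast of 3.0 kcal/mol for the gap by which the hydrogen member would lie below the other, both barriers taken in electronic energy above the separated molecules at ωB97M-V/def2-TZVP//B3LYP-D3(BJ)/def2-SVP in the gas phase, came out 0.4 kcal/mol too small, which counts as a hit. Written as a step from one member to the other, the barrier in electronic energy above the separated molecules at ωB97M-V/def2-TZVP//B3LYP-D3(BJ)/def2-SVP in the gas phase of the methyl member lies 3.4 kcal/mol above that of the hydrogen member.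

Two barriers alone leave open what happens at the saddle point. What has to be known is how far each bond has come in each member. The bond orders are of Wiberg's kind, in the IAO basis, at B3LYP-D3(BJ)/def2-SVP. The group stands on C8. The bond to ask about now is H9-C8, and the obvious yardstick is H7-O2. H9-C8 is further along than H7-O2 at the transition state of the hydrogen member, and at the transition state of the methyl member, H7-O2 is less advanced than H9-C8.

What of the bond that H9 leaves, measured against the one it enters? B9-H9 and H9-C8 are about equally far along at the transition state of the hydrogen member; at the transition state of the methyl member, B9-H9 and H9-C8 are about equally far along.

Now H7 and its two bonds. H7-O2 and H7-N7 are about equally far along at the transition state of the hydrogen member, and at the transition state of the methyl member, H7-O2 and H7-N7 are about equally far along. And how does H7-N7 stand against B9-H9? At the transition state of the hydrogen member, B9-H9 is further along than H7-N7, and at the transition state of the methyl member, H7-N7 is less advanced than B9-H9.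

A sceptic still has to ask whether these rankings hide a difference in degree between the members. The two members are about the same in the mean share of their change in bond order that the four forming and breaking bonds have made, the share of its change in bond order that H7-O2 has made, the share of its change in bond order that H9-C8 has made, the share of its change in bond order that H7-N7 has made, the share of its change in bond order that B9-H9 has made and the synchronicity, all at the transition state.

Where does each step end? The reaction energy in electronic energy between the separate, relaxed molecules of the two sides at ωB97M-V/def2-TZVP//B3LYP-D3(BJ)/def2-SVP in the gas phase for the methyl member, -19.1 kcal/mol, is higher than that for the hydrogen member, -24.9 kcal/mol.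

One question remains: what does the method behind the geometries give for the two barriers? The barrier in electronic energy above the separated molecules at B3LYP-D3(BJ)/def2-SVP in the gas phase for the methyl member, -0.2 kcal/mol, is higher than that for the hydrogen member, -3.8 kcal/mol.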